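Which bonds change in the step `C[B@@H-:8](c1ccccc1)[N+:5](C)=[CH2:7]>>C[B:8](c1ccccc1)[N:5](C)[CH3:7]`, and what barrier does the calculation give for it? In the reactant `[CH2:7]=[N+:5](C)[B@@H-:8](C)c1ccccc1`, boron B8 carries a methyl group, a phenyl group, the hydrogen H8 and the nitrogen N5; with these four neighbours, B8 bears the formal negative charge. N5 carries a methyl group, B8 and a double bond to C7, and it bears the formal positive charge. C7 is a methylene end, bonded to N5 and to its two hydrogens.

As drawn, from left to right, this step is a hydride shift from boron to carbon in the Lewis adduct of a borane and an imine. The step starts from the Lewis adduct of the borane and the imine, and the B-N bond stays; the saddle point and the path are computed here for that adduct alone, in the gas phase.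

H8 passes from B8 to C7: the H8-C7 bond forms and the B8-H8 bond breaks. The C7-N5 bond drops to a single bond. C7 has three hydrogens in the product `C[B:8](c1ccccc1)[N:5](C)[CH3:7]`, where it is a methyl group on N5. N5 there carries two methyl groups and B8, and B8 has three neighbours: its methyl group, its phenyl group and N5. Neither B8 nor N5 bears a formal charge in the product.

The geometries are those optimised in the gas phase, and a solvent model enters by single-point energies on them; the zero of every barrier is the reactant at its lowest located minimum; the barriers told here are electronic energies, all at B3LYP-D3(BJ)/def2-SVP. In the gas phase this step's barrier is 29.6 kcal/mol; in a conductor-like polarizable continuum model of toluene it is 30.9 kcal/mol; the shift with the change of medium is +1.3 kcal/mol. Among the steps counted for the class, 108 in all, the shifts centre on a median of +1.4 kcal/mol, with eight of ten inside +1.0 kcal/mol to +1.8 kcal/mol; this step, itself counted, lies within that span. Where a further step of this class comes in, add 1.4 kcal/mol to its barrier in the gas phase to estimate the one in the conductor-like model of toluene, plus or minus 0.4 kcal/mol (so far does the span reach from its median); such a margin leaves the continuum model's own error aside. For the step at hand, 29.6 kcal/mol plus 1.4 kcal/mol gives 31.0 kcal/mol, while the conductor-like model of toluene gives 30.9 kcal/mol; the two lie 0.1 kcal/mol apart, inside the margin; with nothing added the gap would be 1.3 kcal/mol.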